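Look at the step as drawn: `COC(=O)[N-:5][N+:3](C)=[CH2:2].CC(=O)[C:6]#[CH:4]>>COC(=O)[N:5]1[N:3](C)[CH2:2][CH:4]=[C:6]1C(C)=O`. In the left-hand molecule, C2 is a methylene end bonded to N3, and you see that N3 carries a methyl group and the positive charge. Next to it stands N5, with the negative charge and a methoxycarbonyl group. In the other molecule, the triple bond joins C4, which carries a hydrogen, to C6, which carries an acetyl group. What has to change? C2-C4 and N5-C6 are the two new bonds. C2-N3 drops to a single bond, and C4-C6 becomes a double bond. The product holds a five-membered ring. The step drawn here, read from left to right, is a 1,3-dipolar cycloaddition of an azomethine imine to an alkyne.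

How high is the barrier of this step? And when someone quotes that barrier to you, which number do they mean? Let us fix our starting convention. Energies are given in electronic energy at ωB97M-V/def2-TZVP//B3LYP-D3(BJ)/def2-SVP in the gas phase and a barrier is counted from the separated molecules, unless something else is named.

So how high is the saddle point? The calculation finds a barrier of 1.9 kcal/mol in electronic energy above the separated molecules at ωB97M-V/def2-TZVP//B3LYP-D3(BJ)/def2-SVP in the gas phase. Shift your zero and you read a barrier of 10.9 kcal/mol in electronic energy above the complex of the two partners at ωB97M-V/def2-TZVP//B3LYP-D3(BJ)/def2-SVP in the gas phase.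

Now climb the ladder of energies, one kind at a time. The next rung holds a barrier of 3.0 kcal/mol in electronic energy with zero-point energy above the separated molecules at ωB97M-V/def2-TZVP//B3LYP-D3(BJ)/def2-SVP in the gas phase. Enthalpy comes after it, with a barrier of 2.6 kcal/mol in enthalpy above the separated molecules at ωB97M-V/def2-TZVP//B3LYP-D3(BJ)/def2-SVP in the gas phase.

What about free energy? The free energy of activation is the difference in free energy between the saddle point and the starting state. For this step you get a barrier of 15.9 kcal/mol in free energy (harmonic, 1 atm) above the separated molecules at ωB97M-V/def2-TZVP//B3LYP-D3(BJ)/def2-SVP in the gas phase. And the low modes? Treated after Grimme, they give a barrier of 16.5 kcal/mol in free energy (low modes after Grimme, 1 atm) above the separated molecules at ωB97M-V/def2-TZVP//B3LYP-D3(BJ)/def2-SVP in the gas phase.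

Then there is the standard state. Switch it, and the harmonic treatment arrives at a barrier of 14.0 kcal/mol in free energy (harmonic, 1 M) above the separated molecules at ωB97M-V/def2-TZVP//B3LYP-D3(BJ)/def2-SVP in the gas phase. With the low modes treated after Grimme again, you land on a barrier of 14.6 kcal/mol in free energy (low modes after Grimme, 1 M) above the separated molecules at ωB97M-V/def2-TZVP//B3LYP-D3(BJ)/def2-SVP in the gas phase.

Where does the step lead? The step has a reaction energy that comes to -57.8 kcal/mol in electronic energy between the minima at the two ends of the path at ωB97M-V/def2-TZVP//B3LYP-D3(BJ)/def2-SVP in the gas phase. A second method gives a reaction energy that comes to -56.1 kcal/mol in electronic energy between the minima at the two ends of the path at B3LYP-D3(BJ)/def2-SVP in the gas phase.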